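At the reactant end of the path lies a chain with a carbonyl carbon in its middle, and the whole change is drawn as `O=[C:8]([CH:4]=[N+:6]=[N-:5])[CH2:9]Cc1ccccc1Cl>>[N:5]#[N:6].O=[C:8]=[CH:4][CH2:9]Cc1ccccc1Cl`. The step drawn here, read from left to right, is a Wolff rearrangement.

Take the left side atom by atom. C8 carries the carbonyl oxygen and has two carbon neighbours: C4, the carbon that bears the two nitrogens N6 and N5, and C9, a methylene carbon. C9 is joined through one further methylene group to a benzene ring, with a chlorine atom on the ring carbon next to the point of attachment. On the right side the two nitrogens stand apart as `N#N`, and the organic part is `O=[C:8]=[CH:4][CH2:9]Cc1ccccc1Cl`. In this structure C8 is bonded only to the oxygen and to C4, and C9 is bonded to C4.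

Comparing the two sides gives the list of bonds. C4-N6 breaks, so the nitrogens part from the carbon skeleton. C9-C8 breaks and a new bond C9-C4 forms, so C9 has moved from one carbon to its neighbour. C8-C4 is drawn single on the left and double on the right. N6-N5 is drawn double on the left and triple on the right. The chlorinated ring and the second methylene group appear nowhere in this list.

Two questions stay open. Where along the path does the transition state lie? And do the bonds change together or one after the other?

Energies and bond orders are needed from here on. What follows is electronic energy at B3LYP-D3(BJ)/def2-SVP in the gas phase wherever nothing else is named, with each barrier counted from the minimum at the reactant end of the path. Bond orders are Wiberg bond orders in the IAO basis. Where do the atoms stand near the start of the stretch in which the bonds change, and what is the energy there? The three distances to watch are the gap between C9 and C4 and the bonds C9-C8 and C4-N6. At 2% of the stretch of the path in which the bonds change the electronic energy at B3LYP-D3(BJ)/def2-SVP in the gas phase is 17.9 kcal/mol above the minimum at the reactant end of the path, with C9-C4 at 2.53 Å (bond order 0.01), C9-C8 at 1.54 Å (0.95), C4-N6 at 1.51 Å (1.12).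

Where, then, is the top of the climb? The transition state lies at 38% of the stretch of the path in which the bonds change, and judged by how far the bond changes have come, the transition state is early. What does the molecule look like at that saddle point? The same three distances describe it. At 38% of the stretch of the path in which the bonds change the electronic energy at B3LYP-D3(BJ)/def2-SVP in the gas phase is 43.8 kcal/mol above the minimum at the reactant end of the path, with C9-C4 at 2.22 Å (bond order 0.17), C9-C8 at 1.59 Å (0.80), C4-N6 at 2.17 Å (0.23). How high is that climb? It comes out as a 43.8 kcal/mol barrier in electronic energy above the minimum at the reactant end of the path at B3LYP-D3(BJ)/def2-SVP in the gas phase. Right beside it stands a 33.7 kcal/mol barrier in electronic energy above the minimum at the reactant end of the path at ωB97M-V/def2-TZVP//B3LYP-D3(BJ)/def2-SVP in the gas phase.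

Do the bonds change together or one after the other? Along the path the bonds change in one stage. Setting the loss of the nitrogens against the two carbon bonds, along the path C9-C4 lags behind C4-N6, and along the path C9-C8 lags behind C4-N6. C4-N6 is further along than C9-C4 at the transition state, and at the transition state, C9-C8 is less advanced than C4-N6. Bond by bond, C4-N6 reaches half of its change at 18% of the stretch of the path in which the bonds change, C9-C8 reaches half of its change at 62% of that stretch and C9-C4 reaches half of its change at 64% of that stretch.

And how do the three distances stand on the product side of the transition state? The new bond between C9 and C4 and the bond that C9 is losing to C8 are the ones to look at here. At 50% of the stretch of the path in which the bonds change the electronic energy at B3LYP-D3(BJ)/def2-SVP in the gas phase is 42.6 kcal/mol above the minimum at the reactant end of the path, with C9-C4 at 2.10 Å (bond order 0.30), C9-C8 at 1.65 Å (0.69), C4-N6 at 2.37 Å (0.10). At 50% of that stretch the path is not yet at its end: the energy there lies 65.4 kcal/mol above the minimum at the product end of the path. The step comes out with a -22.8 kcal/mol reaction energy in electronic energy between the minima at the two ends of the path at B3LYP-D3(BJ)/def2-SVP in the gas phase. With the geometries unchanged, a better level, ωB97M-V/def2-TZVP, gives this step a reaction energy of -33.2 kcal/mol.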